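I start where the forecaster started, with the structure alone: `CO[C:11]1=[C:7](C)[C@@H:3]2[CH:9]=[C:8](C)[C@H:6]1[O:2][C:1]2=O`. It is a bicycle with a lactone bridge. The bridge hangs on two bridgehead carbons, C3 and C6. C3 is tied to the carbonyl carbon C1. C6 is tied to the ring oxygen O2. The products are `CO[c:11]1[cH:6][c:8](C)[cH:9][cH:3][c:7]1C` and `O=[C:1]=[O:2]`. So the bridge must go, and two bonds have to be cut: C3-C1 breaks, and C6-O2 breaks.

The forecaster thought of a bridge that leaves in a single uneven motion. It reasoned that stretching the carbon-oxygen bond would put positive character on C6. It reasoned, mistakenly, that the neighbouring C11 with its methoxy group could spread that character out; allylic conjugation would carry the charge to C7 and C9, not onto C11 or into its methoxy group. The lactone oxygen was thought to be a good leaving atom. The forecaster argued that C3-C1 should have no such help. From this it expected both bonds to be substantially stretched at the saddle point, yet it expected neither to be wholly cut. The forecaster concluded that the transition state should be called central in geometry. For the height of the climb, the forecaster assumed that gentle heating would be enough for an extrusion of this kind. It thought that the methoxy group and the methyl groups should keep the barrier moderate.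

Now I go through the calculation, geometry to begin with. I take the carbon-carbon bond of the bridge. The starting minimum has C3-C1 measuring 1.54 Å at the reactant end of the path. At the saddle point I find C3-C1 measuring 1.71 Å at the transition state. On this length, the forecast of 2.20 Å for C3-C1 is 0.49 Å longer than the calculated value.

I move on to the carbon-oxygen bond. The optimised reactant shows C6-O2 measuring 1.46 Å at the reactant end of the path. The saddle point has C6-O2 measuring 1.93 Å at the transition state. The forecast of 2.10 Å for C6-O2 is 0.17 Å longer than the calculated value.

Lengths of two kinds of bond are awkward to set side by side. I want a common scale. A note on the scale: the bond orders are of Wiberg's kind, in the IAO basis and the charges are IAO charges, at B3LYP-D3(BJ)/def2-SVP. On it, C3-C1 has made 24% of its change in bond order at the transition state, and C6-O2 has made 50% of its change in bond order. I note that on average the two breaking bonds stand at 37% of their change in bond order. Where does that place the saddle point along the path? As to its position, the blind forecast that the transition state would be central does not hold: this is an early transition state.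

Only the height is left. I need a convention before any energy: what follows is electronic energy at ωB97M-V/def2-TZVP on geometries from B3LYP-D3(BJ)/def2-SVP in the gas phase wherever nothing else is named, with each barrier counted from the minimum at the reactant end of the path. The path ends in a -47.7 kcal/mol reaction energy in electronic energy between the minima at the two ends of the path at ωB97M-V/def2-TZVP//B3LYP-D3(BJ)/def2-SVP in the gas phase. The climb out of the reactant minimum is a barrier in electronic energy above the minimum at the reactant end of the path at ωB97M-V/def2-TZVP//B3LYP-D3(BJ)/def2-SVP in the gas phase that comes to 20.5 kcal/mol. For the height, then, the blind forecast of 28.0 kcal/mol for the barrier in electronic energy above the minimum at the reactant end of the path at ωB97M-V/def2-TZVP//B3LYP-D3(BJ)/def2-SVP in the gas phase lies 7.5 kcal/mol over the calculated value.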